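Let us start with one question: how far apart are the two reacting carbons at the top of the barrier, and how high is that top? Here is the step on the board: `OCc1c(O[C@@H]2O[C@H](CO)[C@@H](O)[C@H](O)[C@H]2O)ccc(OC[CH:4]=[CH2:5])[c:1]1>>OCc1c(O[C@@H]2O[C@H](CO)[C@@H](O)[C@H](O)[C@H]2O)ccc2[c:1]1[CH2:5][CH:4]CO2`. Read left to right, the step is a six-membered ring closure by an aryl radical on an allyl group.

We begin by reading the left-hand structure. C1 is the radical carbon of the aromatic ring, and its two ring neighbours bear the hydroxymethyl group and the ether oxygen of the allyl group. That oxygen carries a three-carbon chain, with C4 and C5 doubly bonded and C5 as the terminal methylene. Across the ring from the ether oxygen, a further oxygen links the aromatic ring to the sugar ring.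

Now the bonds. C5-C1 forms, C5-C4 becomes single, and C4 is the radical carbon in the product. In the reactant we note C5-C4 measuring 1.32 Å at the start of the path.

How long are our two bonds at the saddle point? The optimised structure shows C5-C1 measuring 2.32 Å in the transition state and C5-C4 at 1.34 Å in the transition structure. Beside these we write C5-C1 at 1.51 Å at the end of the path and C5-C4 at 1.48 Å at the end of the path.

Now we turn to energies, and for these, numbers mean gas-phase free energy (1 atm, 298 K, Grimme's treatment of low modes), measured from the path's first minimum. OrbMol v2 (a neural network potential) supplied both geometries and energies. How high is the top, then? The computation shows a barrier that comes to 7.3 kcal/mol. And where does the step land? Last on our board comes a -36.1 kcal/mol reaction energy between the minima at either end. The path was followed from a single starting conformer. The potential mimics ωB97M-V/def2-TZVPD.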